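Which bonds have to be made and which have to be broken in this step, and between which labelled atoms: `C[C:8]#[N+:1][CH2-:6].C[N:7](C)/[CH:2]=[CH:3]/C=O>>C[C:8]1=[N:1][CH2:6][C@@H:3](C=O)[C@@H:2]1[N:7](C)C`? The step drawn here, read from left to right, is a 1,3-dipolar cycloaddition of a nitrile ylide to an alkene. Here is your answer: two bonds form, C8-C2 and C6-C3, and no bond on the drawing breaks outright. What happens to the double bond of the alkene? C2-C3 drops to a single bond. Each new bond runs from one end of the ylide to one end of the alkene.

Now look at what sits on those atoms. What is the ylide? You have a chain of three heavy atoms, C8, N1 and C6. C8 carries a methyl group and a triple bond to N1. N1 bears a formal positive charge, and C6, a methylene end, bears a formal negative charge.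

And the partner? It is an alkene with one hydrogen on each of C2 and C3. C2 carries a dimethylamino group through N7, and C3 carries a formyl group. As drawn, these two groups stand trans across the double bond.

What do you have in the product? The new feature is a five-membered ring of C8, N1, C6, C3 and C2. The triple bond of the ylide is now a double bond in that ring, and the formal charges are gone. C3 bears the formyl group and one hydrogen, C2 bears the dimethylamino group and one hydrogen, and both are drawn as stereocentres.

The geometries come from B3LYP-D3(BJ)/def2-SVP; the barriers, electronic energies in the gas phase, count from the separated molecules. The barrier of this step: 3.6 kcal/mol at B3LYP-D3(BJ)/def2-SVP; 4.8 kcal/mol at B3LYP-D3(BJ)/def2-TZVP; the move, +1.2 kcal/mol. Over 102 steps of the class, computed alike, that change has a median of +1.8 kcal/mol; its middle eight tenths run from +1.4 kcal/mol to +2.2 kcal/mol: this step lies under the lower end of that span. A next step of this class computed alike: its barrier at B3LYP-D3(BJ)/def2-SVP plus the class's median, give or take 0.4 kcal/mol, is what to expect at B3LYP-D3(BJ)/def2-TZVP: it held in eight of ten or more of these steps. On this step itself 3.6 kcal/mol with the median added gives 5.4 kcal/mol, 0.6 kcal/mol from the 4.8 kcal/mol at B3LYP-D3(BJ)/def2-TZVP: outside that allowance.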